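Which bonds have to be made and broken to get from one side of `C1[O:6][C@H:7]1[C@H:1]1C[O:5]1>>C1[O:6][C@H:1]2C[O:5][C@@H:7]12` to the other, and what barrier stands in the way?

O6-C1 forms, C7-O5 forms, C1-O5 breaks and O6-C7 breaks. In this step, as in every member of its class, two carbon-oxygen bonds form and two carbon-oxygen bonds break; the members are steps that start from one molecule, all from two public data sets and recomputed here. In the steps of one class the same bonds change and the same ones share an atom; the members have at most 9 non-hydrogen atoms.

Start with the reactant. It holds two three-membered rings, each of one oxygen and two carbons, with C1 of one ring bonded directly to C7 of the other. One ring holds O6, C7 and an unlabelled methylene carbon; the other holds O5, C1 and a second unlabelled methylene carbon. Beyond their ring bonds and the bond between them, C1 and C7 each bear one hydrogen, and each is a stereocentre as drawn. O5 and O6 each sit between two carbons and bear no hydrogen, and no atom carries a formal charge. C1-O5 belongs to one three-membered ring and O6-C7 to the other. The reacting atoms, taken round as O6, C1, O5 and C7, form a ring of four atoms at the saddle point. The product is bicyclic: two four-membered rings fused along the bond between C1 and C7, one running through O6 and its methylene carbon, the other through O5 and its methylene carbon. C1 now bears O6, and C7 now bears O5.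

B3LYP-D3(BJ)/def2-SVP for energies, geometries and harmonic frequencies alike, an ideal gas at 298.15 K and 1 atm; in this class one molecule passes through the saddle point, and barriers count from the minimum at the reactant end of the path. Three terms lead from the electronic barrier to the free energy of activation: zero-point energy, thermal enthalpy, and minus the temperature times the entropy, each as a change. In free energy the barrier of this step reads 72.5 kcal/mol, in electronic energy 73.7 kcal/mol: they differ by the correction, -1.2 kcal/mol. 127 steps of the class are counted: their median correction is -3.5 kcal/mol, and four of five run from -4.9 kcal/mol to -2.6 kcal/mol; this step's correction lies over that range. To estimate a further step of this class, take 3.5 kcal/mol off its electronic barrier and expect to be within 1.4 kcal/mol, as for at least four in five counted steps. 73.7 kcal/mol less 3.5 kcal/mol leaves 70.2 kcal/mol; computed: 72.5 kcal/mol; the gap, 2.3 kcal/mol, lies outside the margin.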